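The bonds to be made and broken are read from the reaction as drawn: `O=[C:1]=[CH:7]C(F)(F)F.C1C[CH:8]=[CH:9]O1>>O=[C:1]1[C@H:7](C(F)(F)F)[C@H:9]2OCC[C@@H:8]12`. C7-C9 forms and C1-C8 forms. C7-C1 drops to a single bond and C8-C9 drops to a single bond. No bond breaks outright: all four changes concern carbon-carbon bonds, and every atom of both partners stands in the product.

On the left stands `O=[C:1]=[CH:7]C(F)(F)F`, a ketene. Its C1 is doubly bonded to the oxygen and doubly bonded to C7, and C7 carries one hydrogen and the trifluoromethyl group. Its partner `[CH:8]1=[CH:9]OCC1` is a five-membered ring of four carbons and one oxygen, with one carbon-carbon double bond, C8-C9. C9 is bonded to the ring oxygen and C8 to a ring methylene, so the two ends of that double bond are distinct. The labels fix the pairing: C9, the carbon on the ring oxygen, is joined to C7, the carbon with the trifluoromethyl group, and C8, the carbon on the methylene side, is joined to C1, the carbon with the oxygen.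

The product `O=[C:1]1[C@@H:8]2CCO[C@@H:9]2[C@H:7]1C(F)(F)F` holds a new four-membered ring that runs through C1, C7, C9 and C8. C1 stands in that ring as a ketone carbon, its oxygen still doubly bonded, so the ring is a cyclobutanone. The ring shares C8-C9 with the original five-membered ring, which keeps its oxygen and its two methylene groups, and the product is a fused bicycle. C7 keeps the trifluoromethyl group and its hydrogen, and C7, C8 and C9 each stand as a stereocentre with one hydrogen, each drawn with a defined configuration.

All of this can be read off the structures. The height of the saddle point is a different matter: how high does it stand above the complex of the two partners, and how far does that height differ from one setting to the next?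

Each number in a solvent rests on single points at the gas-phase geometries, in electronic energy at B3LYP-D3(BJ)/def2-SVP, and is set against the gas phase; the barrier is counted from the complex of the two partners; up to 0.5 kcal/mol counts as about the same. For this step the calculation gives a barrier of 17.6 kcal/mol in the gas phase. In acetonitrile the conductor-like model lowers the barrier by 11.6 kcal/mol and SMD lowers it by 12.1 kcal/mol. In toluene the conductor-like model lowers the barrier by 6.1 kcal/mol and SMD lowers it by 5.9 kcal/mol. Acetonitrile leaves the barrier 5.5 kcal/mol below where toluene leaves it, both in the conductor-like model. Charges are IAO charges. The labelled atoms are C1, the ketene carbon bonded to the oxygen, C7, the ketene carbon bearing the trifluoromethyl group, C8, the ring carbon next to the methylene, and C9, the ring carbon next to the ring oxygen; at these atoms C7-C9 forms, C1-C8 forms, C7-C1 drops to a single bond and C8-C9 drops to a single bond. At the transition state the labelled atoms bear about as much charge, signs aside, as at the reactant end of the path. In every 100 steps computed alike whose labelled atoms bear about as much charge, signs aside, at the transition state, acetonitrile in the conductor-like model lowers the barrier in 48, raises it in 17 and leaves it about the same in 35: this step belongs to the 48 with the lower barrier; in SMD acetonitrile lowers this step's barrier.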